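`C=C[NH:4][O:1][CH3:8]>>C=C[N@H+:4]([O-:1])[CH3:8]`

An N-vinyl hydroxylamine ether with a methyl group on oxygen is drawn on the left, an amine oxide with that methyl group on nitrogen on the right. One bond forms, C8-N4, and one breaks, C8-O1. Is it the oxygen atom of the methoxy group whose charge changes by the greatest amount toward negative on the way to the transition state?

The IAO charges on the labelled atoms, at B3LYP-D3(BJ)/def2-SVP, in e, each at the reactant end of the path, at the transition state and at the product end: N4 -0.18, -0.03, 0.18; C8 -0.16, -0.15, -0.29; O1 -0.31, -0.55, -0.69.

O1 is the oxygen atom that holds the methyl group on the left and is drawn with a formal negative charge on the right. In the calculation, among the labelled atoms O1 has become more negative by 0.24 e on the way to the transition state, more than any other.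

N4 is the nitrogen atom joined to the vinyl group, to one hydrogen atom and to O1, and it is drawn with a formal positive charge on the right. On the computed path, the largest shift toward positive charge among the labelled atoms on the way to the transition state is N4's: 0.15 e.

Bond by bond, the Wiberg order (IAO basis, at B3LYP-D3(BJ)/def2-SVP) at the reactant end of the path, the transition state, the product end: C8-N4 0.01, 0.51, 0.93; C8-O1 0.97, 0.38, 0.07.

C8, the methyl carbon, is an end of both C8-N4 and C8-O1, and the nitrogen-oxygen bond links their two other ends. For this pair, the bonds that form or break have come about equally far at the transition state: between 55% and 65% of their change in bond order.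

A synchronicity of 1 would mean that the bonds that form or break (C8-N4 and C8-O1) have all gone through the same share of their change in bond order at the transition state; it is 0.91.

C8-N4 makes up 53% of the stretching of the two forming and breaking bonds in the transition state's imaginary mode (893i cm-1): the largest share.

For the passage of the methyl group from O1 to N4 the calculation gives a barrier of 75.1 kcal/mol in electronic energy above the minimum at the reactant end of the path at ωB97M-V/def2-TZVP//B3LYP-D3(BJ)/def2-SVP in the gas phase.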